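`C=CC[N+:1](=[CH2:5])[O-:2].CS[C:7]#[CH:6]>>C=CC[N:1]1[CH2:5][C:7](SC)=[CH:6][O:2]1`

`C=CC[N+:1](=[CH2:5])[O-:2].C[C:7]#[CH:6]>>C=CC[N:1]1[CH2:5][C:7](C)=[CH:6][O:2]1`

The two reactions drawn here belong to one class: read from left to right, each is a 1,3-dipolar cycloaddition of a nitrone to an alkyne.

The methylthio member and the methyl member start from the same nitrone. Its nitrogen, N1, carries an allyl group, is double-bonded to the methylene carbon C5 and single-bonded to O2, and the drawing puts a plus charge on N1 and a minus charge on O2. The allyl double bond stays untouched from start to finish. The partner in each member is a terminal alkyne, with C6 bearing a hydrogen and C7 bearing the substituent. In both members two new bonds form: C5-C7 and O2-C6. C5-N1 drops to a single bond, C7-C6 goes from a triple bond to a double bond, and the drawn charges disappear. No bond breaks outright. The one group that changes is the substituent on C7: a methylthio group, joined through sulfur, in the methylthio member, and a methyl group in the methyl member. It sits directly on a reacting atom, the alkyne carbon that takes the new bond to C5. Each product is a neutral five-membered ring running N1, C5, C7, C6, O2, with the allyl group on N1 and the substituent on C7.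

Every barrier below is an electronic energy at B3LYP-D3(BJ)/def2-SVP; a gap is called only where it is larger than 1.0 kcal/mol; both media use one set of geometries, optimised in the gas phase; the two barriers have the same kind of zero: the separated molecules.

The barriers in the gas phase are 5.6 kcal/mol for the methylthio member and 10.3 kcal/mol for the methyl member; the gap is 4.7 kcal/mol, and the lower barrier is the methylthio member's.

For the methylthio member the barrier in a conductor-like polarizable continuum model of acetonitrile is 8.9 kcal/mol, for the methyl member it is 13.8 kcal/mol: the methylthio member has the lower barrier, by 4.9 kcal/mol.

The change from the gas phase to the conductor-like model of acetonitrile moves the methylthio member's barrier by +3.3 kcal/mol and the methyl member's by +3.5 kcal/mol: the gap (the methyl member's barrier less the methylthio member's) goes from +4.7 kcal/mol to +4.9 kcal/mol and so moves by 0.2 kcal/mol.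

Taking the counted pairs of the class together, 438 pairs of 420 reactions, by size, the median move is 4.0 kcal/mol for a barrier and 0.4 kcal/mol for a gap, and eight gaps of ten move by 0.9 kcal/mol or less; the order that is called in the gas phase, in 285 pairs, stands in the conductor-like model of acetonitrile in 244, is turned round in 2 and is too close to call in 39; this pair is among those counted.

Where a further pair of the class comes in, the estimate of the gap in the conductor-like model of acetonitrile is the gap in the gas phase, to within 0.9 kcal/mol in eight cases of ten; the barriers themselves move at least twice as far: 4.0 kcal/mol in the median against 0.4 kcal/mol; these numbers leave aside how near the continuum model comes to the truth.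

Worked on this pair: a move of 0.2 kcal/mol, within the allowance of 0.9 kcal/mol; the order of the two holds, with the methylthio member the lower in the gas phase as in the conductor-like model of acetonitrile.

How often such an estimate holds was counted on some computed cases of the class; for further cases it may hold less often.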